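`Cl[C:8]([CH:1]=[CH2:9])=[CH2:6].O=C/[CH:4]=[CH:2]/c1ccco1`

C9-C2 and C6-C4 are the two bonds to be made in `Cl[C:8]([CH:1]=[CH2:9])=[CH2:6].O=C/[CH:4]=[CH:2]/c1ccco1>>O=C[C@H:4]1[CH2:6][C:8](Cl)=[CH:1][CH2:9][C@@H:2]1c1ccco1`. The step drawn here, read from left to right, is a Diels-Alder reaction. Nothing is broken outright in this step, and the other changes are changes of bond order. One partner is `Cl[C:8]([CH:1]=[CH2:9])=[CH2:6]`, a chain of four carbons with two double bonds. Its double bonds are C8-C6 and C9-C1, joined through the single bond C1-C8. Chlorine sits on C8, an inner carbon of the chain. C6 and C9 are the two methylene ends, and C1 carries one hydrogen. The other partner is `O=C/[CH:4]=[CH:2]/c1ccco1`, an aldehyde with a trans double bond, C2-C4. C4 carries the formyl group and one hydrogen. C2 carries one hydrogen and a furan ring, attached through the ring carbon next to the ring oxygen. The furan ring and the carbon-oxygen double bond of the formyl group stay as drawn on both sides of the arrow. Methylene end C6 meets C4, the carbon bearing the formyl group, and methylene end C9 meets C2, the carbon bearing the furan ring. C8-C6, C9-C1 and C2-C4 each drop to a single bond, and C1-C8 rises to a double bond. At the saddle point the reacting atoms form a ring of six atoms, and the shape there is exo, with the formyl group s-cis to the reacting double bond C2-C4. The product is a cyclohexene, a new carbon ring of six atoms whose one double bond, C1-C8, carries the chlorine on C8. C4 now bears the formyl group and C2 the furan ring, as neighbours on the ring, and both are stereocentres with the configurations as drawn. The geometries come from B3LYP-D3(BJ)/def2-SVP; the barriers, electronic energies in the gas phase, count from the separated molecules. From B3LYP/def2-SVP to B3LYP-D3(BJ)/def2-SVP this step's barrier goes from 25.5 kcal/mol to 13.3 kcal/mol: by -12.2 kcal/mol. Among the 3,831 steps of its class computed alike the median move is -10.5 kcal/mol; between -12.3 kcal/mol and -9.0 kcal/mol lie eight of ten: this step lies inside that span. Add the class's median to a barrier at B3LYP/def2-SVP: in eight of ten or more of these steps the sum lay within 1.8 kcal/mol of the barrier at B3LYP-D3(BJ)/def2-SVP; on a next step of the class allow for as much. Held against this step: the sum, 15.0 kcal/mol, lies 1.7 kcal/mol from the barrier at B3LYP-D3(BJ)/def2-SVP, 13.3 kcal/mol: inside the allowance.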